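Look at the groups around the reacting atoms in `CC(=O)c1ccc([Se@@:1](=[O:7])[C@@H:9](C)[CH3:3])cc1>>CC(=O)c1ccc([Se:1][OH:7])cc1.C[CH:9]=[CH2:3]`. The step drawn here, read from left to right, is a selenoxide syn elimination. What sits on Se1? You find three partners: O7, joined by a double bond; a benzene ring with an acetyl group para to selenium; and C9. And what sits on C9? It carries a hydrogen, a methyl group and C3, which is a second methyl carbon, and that makes C9 the middle carbon of an isopropyl group. Which hydrogen changes partner? It is H3, one of the three on C3. Which bonds change? The H3-C3 bond breaks, the H3-O7 bond forms, and the C9-Se1 bond breaks. What comes out? You get two molecules from one. The first is propene, `[CH2:3]=[CH:9]C`, where the C3-C9 bond rises to a double bond. The second is `CC(=O)c1ccc([Se:1][OH:7])cc1`, where Se1 now holds O7 by a single bond and O7 bears the former H3. Barriers from the reactant at its lowest located minimum, in electronic energy, in the gas phase, on geometries optimised at B3LYP-D3(BJ)/def2-SVP. This step's barrier reads 17.1 kcal/mol at B3LYP-D3(BJ)/def2-SVP and 25.5 kcal/mol at ωB97M-V/def2-TZVP, a move by +8.4 kcal/mol. For that change the class's median is +7.8 kcal/mol over 67 steps computed alike; eight of ten lie between +6.2 kcal/mol and +9.2 kcal/mol; this step lies inside that span. In eight of ten or more of these steps the class's median, added to the barrier at B3LYP-D3(BJ)/def2-SVP, gave the barrier at ωB97M-V/def2-TZVP to within 1.6 kcal/mol: on a next step of the class computed alike allow for that much. Left as it stands, this step's 17.1 kcal/mol at B3LYP-D3(BJ)/def2-SVP lies 8.4 kcal/mol from its barrier at ωB97M-V/def2-TZVP; adding the median gives 24.9 kcal/mol and leaves 0.6 kcal/mol: within the allowance. The 67 steps counted include this step.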